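In the reactant of `CC(=O)OCC[S:6][O:4][CH2:1][C:3]#[CH:9]>>CC(=O)OCC[S@:6]([CH:9]=[C:3]=[CH2:1])=[O:4]`, S6 carries a two-carbon chain ending in the ester group, and its other neighbour is O4. O4 sits on the methylene carbon C1, and C1 is joined to the alkyne carbon C3, whose triple bond ends at the terminal carbon C9. From the drawing, C9-S6 forms and C1-O4 breaks. C3-C1 gains double-bond character and O4-S6 rises to a double bond. C9-C3 is drawn triple on the left and double on the right. The reacting atoms form a ring of five atoms in the transition state.

The step drawn here, read from left to right, is a [2,3]-sigmatropic rearrangement of a propargylic sulfenate to an allenyl sulfoxide.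

The forecaster reasoned that bond order would simply migrate around that ring. It argued that no charges or radicals would need to separate, and the step should be easy. The forecaster judged the chain on sulfur to be a spectator. The lone pair on S6 should be well placed to attack C9 as the C1-O4 bond stretches. The sulfenate side should lie high, so the transition state should come early. The forecaster concluded that the barrier would be easy to cross. The forecaster reasoned that the weak sulfur-oxygen single bond would give way to a much stronger, polarised sulfur-oxygen bond. It expected the change from alkyne to allene to cost a little, and it thought the swap of the carbon-oxygen bond at C1 for the carbon-sulfur bond at C9 roughly a wash. The reaction should therefore be strongly downhill.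

Energies are given in electronic energy at ωB97M-V/def2-TZVP//B3LYP-D3(BJ)/def2-SVP in the gas phase, unless something else is named, and a barrier is counted from the reactant at its lowest located minimum. For the climb itself, the calculation gives a barrier in electronic energy above the reactant at its lowest located minimum at ωB97M-V/def2-TZVP//B3LYP-D3(BJ)/def2-SVP in the gas phase that comes to 24.1 kcal/mol. The blind forecast of 10.0 kcal/mol for the barrier in electronic energy above the reactant at its lowest located minimum at ωB97M-V/def2-TZVP//B3LYP-D3(BJ)/def2-SVP in the gas phase came out 14.1 kcal/mol too low.

The kinds of energy now follow in turn. The first addition brings a barrier in electronic energy with zero-point energy above the reactant at its lowest located minimum at ωB97M-V/def2-TZVP//B3LYP-D3(BJ)/def2-SVP in the gas phase that comes to 22.7 kcal/mol. Next comes a barrier in enthalpy above the reactant at its lowest located minimum at ωB97M-V/def2-TZVP//B3LYP-D3(BJ)/def2-SVP in the gas phase that comes to 22.3 kcal/mol. The step then faces a barrier in free energy (harmonic, 1 atm) above the reactant at its lowest located minimum at ωB97M-V/def2-TZVP//B3LYP-D3(BJ)/def2-SVP in the gas phase that comes to 24.3 kcal/mol. The low-mode treatment gives a barrier in free energy (low modes after Grimme, 1 atm) above the reactant at its lowest located minimum at ωB97M-V/def2-TZVP//B3LYP-D3(BJ)/def2-SVP in the gas phase that comes to 23.5 kcal/mol.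

The standard state of a free energy names the pressure or concentration of reference assigned to each species, for a dissolved one a fixed concentration of solute. Changing that reference gives a barrier in free energy (harmonic, 1 M) above the reactant at its lowest located minimum at ωB97M-V/def2-TZVP//B3LYP-D3(BJ)/def2-SVP in the gas phase that comes to 24.3 kcal/mol. Its low-mode counterpart is a barrier in free energy (low modes after Grimme, 1 M) above the reactant at its lowest located minimum at ωB97M-V/def2-TZVP//B3LYP-D3(BJ)/def2-SVP in the gas phase that comes to 23.5 kcal/mol.

Another starting point of the count yields a barrier in electronic energy above the minimum at the reactant end of the path at ωB97M-V/def2-TZVP//B3LYP-D3(BJ)/def2-SVP in the gas phase that comes to 24.1 kcal/mol.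

The step leads to the sulfoxide `C=C=C[S@](=O)CCOC(C)=O`. On the product side, the blind forecast of -22.0 kcal/mol for the reaction energy in electronic energy between the separate, relaxed molecules of the two sides at ωB97M-V/def2-TZVP//B3LYP-D3(BJ)/def2-SVP in the gas phase came out 18.4 kcal/mol too low. The calculation finds a reaction energy of -3.6 kcal/mol in electronic energy between the separate, relaxed molecules of the two sides at ωB97M-V/def2-TZVP//B3LYP-D3(BJ)/def2-SVP in the gas phase. The path shows a reaction energy of -3.6 kcal/mol in electronic energy between the minima at the two ends of the path at ωB97M-V/def2-TZVP//B3LYP-D3(BJ)/def2-SVP in the gas phase. The step has a reaction energy of 4.5 kcal/mol in electronic energy between the minima at the two ends of the path at B3LYP-D3(BJ)/def2-SVP in the gas phase.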